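Student: In `O=[C:3]1[CH2:7]/[C:4](=C\Cc2ccccc2)[O:9]1>>O=[C:3]=[CH2:7].C(Cc1ccccc1)=[C:4]=[O:9]`, what is each molecule, and which bonds are gone on the product side?

Tutor: Begin at the reacting atoms, as drawn. C3 is a carbonyl carbon, C7 is a methylene carbon, and C4 carries an exocyclic double bond to a carbon that bears a benzyl group. As drawn, from left to right, this step is a [2+2] cycloreversion of a 4-alkylidene beta-lactone to two ketenes.

The reactant `O=[C:3]1[CH2:7]/[C:4](=C\Cc2ccccc2)[O:9]1` is a single molecule, a lactone with a four-membered ring of three carbons and one oxygen. Two ring bonds break, C7-C4 and C3-O9, and these two stand opposite each other in the ring. No new bond joins two atoms that stood apart on the left. C7-C3 rises to a double bond. O9-C4 rises to a double bond as well. The product `[CH2:7]=[C:3]=O` is the ketene built from C7 and C3: C7 is its methylene end, C3 is its central carbon, and the carbonyl oxygen stands at the other end. The product `[O:9]=[C:4]=CCc1ccccc1` is the ketene built from C4 and O9: C4 is its central carbon, O9 is its oxygen end, and the benzyl-bearing carbon is its substituted end.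

A single level serves throughout, B3LYP-D3(BJ)/def2-SVP in the gas phase, for geometries and harmonic frequencies too; each reaction energy is the difference between the separate, relaxed molecules of the two sides: what the product side has, less what the reactant side has; in this class one molecule becomes two. This step has an electronic reaction energy of 30.3 kcal/mol; with zero-point energy it stands at 25.0 kcal/mol: a correction of -5.3 kcal/mol. Every vibration keeps some energy even at absolute zero, its zero-point energy; one molecule ends as two, so some vibrations have turned into free motion, and the product side holds less zero-point energy. Whatever the class, over 8,144 computed steps in which one molecule becomes two, the largest with 24 non-hydrogen atoms, the median correction is -3.8 kcal/mol, four in five from -5.0 kcal/mol to -2.4 kcal/mol; for a step whose class is not counted, that gives: electronic reaction energy less 3.8 kcal/mol, margin 1.4 kcal/mol. Set apart as this class, 54 counted steps show a median correction of -4.9 kcal/mol, with -5.3 kcal/mol to -4.5 kcal/mol for four in five; the step told here stands at the lower end of that range. On a further step of the class the estimate of the reaction energy with zero-point energy is its electronic reaction energy less 4.9 kcal/mol, give or take 0.4 kcal/mol, as far as that range reaches from the median; a margin here is on the correction alone, not on the reaction energy's own accuracy. Worked on this step, the rule by the count of molecules gives 26.5 kcal/mol; computed: 25.0 kcal/mol; 1.5 kcal/mol apart, outside the count's margin of 1.4 kcal/mol. The class's rule, worked likewise: 30.3 kcal/mol less 4.9 kcal/mol gives 25.4 kcal/mol, 0.4 kcal/mol from the computed 25.0 kcal/mol, inside the class's margin of 0.4 kcal/mol; here the class's rule comes nearer.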